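In `CC[CH:3]=[N+:7]=[N-:1]`, C3 is the carbon end of a chain of three atoms: C3, N7 and N1. C3 carries an ethyl group and one hydrogen, N7 bears the positive formal charge and the terminal N1 bears the negative one. In `COB(OC)[C:4]#[CH:9]`, C4 and C9 are joined by a triple bond. C4 bears a boron atom with two methoxy groups on it, and C9 bears a single hydrogen. Each partner therefore has two unlike ends.

Which end of the one partner goes to which end of the other? The boron-bearing C4 is the substituted carbon of the alkyne, and the two paths take their names from the atom it bonds to. On the substituted carbon at carbon path, C3-C4 forms and N1-C9 forms: `CC[CH:3]=[N+:7]=[N-:1].COB(OC)[C:4]#[CH:9]>>CC[C@H:3]1[N:7]=[N:1][CH:9]=[C:4]1B(OC)OC`. Its product, `CC[C@H:3]1[N:7]=[N:1][CH:9]=[C:4]1B(OC)OC`, has the boron group on the ring carbon next to the ethyl-bearing C3. On the substituted carbon at nitrogen path, C3-C9 forms and N1-C4 forms: `CC[CH:3]=[N+:7]=[N-:1].COB(OC)[C:4]#[CH:9]>>CC[C@@H:3]1[N:7]=[N:1][C:4](B(OC)OC)=[CH:9]1`. Its product, `CC[C@H:3]1[CH:9]=[C:4](B(OC)OC)[N:1]=[N:7]1`, has the boron group on the ring carbon next to N1. Each drawn ring has five atoms. In both rings C3-N7 drops to a single bond, and the triple bond between C4 and C9 is left a double bond. The boron atom and its methoxy groups take part in no bond change.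

What should the structures lead one to expect? The forecaster reasoned that C3 would be the nucleophilic end of the dipole. It thought that the ethyl group would add to that, and that N1 would be the weaker end. The forecaster argued that the empty orbital on boron would accept density from the approaching dipole on the path joining C3 to C4, but this mistakes C4 for the electrophilic end of the alkyne, which with a π acceptor such as boron is the far carbon, C9. On the other path, by the same mistaken reasoning, N1 would be forced onto the boron-bearing carbon, and the boron group would gain nothing from the new bond at C3. The forecaster expected that the substituted carbon at carbon path would have the lower barrier, and it guessed a definite gap between the two paths.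

Unless something else is named, an energy here is an electronic energy at ωB97M-V/def2-TZVP on geometries from B3LYP-D3(BJ)/def2-SVP in the gas phase, and a barrier is counted from the complex of the two partners. Now the order of the two barriers. The blind forecast that the substituted carbon at carbon path would have the lower barrier does not hold: the barrier in electronic energy above the complex of the two partners at ωB97M-V/def2-TZVP//B3LYP-D3(BJ)/def2-SVP in the gas phase on the substituted carbon at carbon path, 17.5 kcal/mol, is higher than that on the substituted carbon at nitrogen path, 14.5 kcal/mol. On the size of the separation, the blind forecast of 3.0 kcal/mol for the gap by which the substituted carbon at carbon path would lie below the other, both barriers taken in electronic energy above the complex of the two partners at ωB97M-V/def2-TZVP//B3LYP-D3(BJ)/def2-SVP in the gas phase, came out 6.0 kcal/mol too large.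

How do the two paths stand once both barriers are known? Set side by side, the substituted carbon at nitrogen path is favoured over the substituted carbon at carbon path, of the paths computed. In the calculation, the barrier in electronic energy above the complex of the two partners at ωB97M-V/def2-TZVP//B3LYP-D3(BJ)/def2-SVP in the gas phase of the substituted carbon at carbon path lies 3.0 kcal/mol above that of the substituted carbon at nitrogen path.

What does each transition state look like? At each one the reacting atoms form a ring of five atoms. The bond orders are of Wiberg's kind, in the IAO basis and the charges are IAO charges, at B3LYP-D3(BJ)/def2-SVP. The transition state is early in both paths.

How far has each new bond come? The pair on the path with C4 bonding to carbon comes next. C3-C4 has made 28% of its change in bond order at the transition state of the substituted carbon at carbon path, and N1-C9 has made 30% of its change in bond order. At the transition state of the substituted carbon at carbon path, N1-C9 and C3-C4 are about equally far along.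

Now the other pair of new bonds. C3-C9 has made 34% of its change in bond order at the transition state of the substituted carbon at nitrogen path, and N1-C4 has made 17% of its change in bond order. At the transition state of the substituted carbon at nitrogen path, C3-C9 is further along than N1-C4.

What do the ring atoms carry at these two points? For the two ends of the diazo unit, the two paths are about the same in the charge on C3 and the charge on N1, all at the transition state. The two carbons of the former triple bond carry a charge of -0.19 e on C4 at the transition state of the substituted carbon at carbon path and a charge of -0.20 e on C9. On the other path they carry a charge of -0.19 e on C4 at the transition state of the substituted carbon at nitrogen path and a charge of -0.21 e on C9.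

Each path ends at its own ring, and the two ends can be set beside each other. The reaction energy in electronic energy between the minima at the two ends of the path at ωB97M-V/def2-TZVP//B3LYP-D3(BJ)/def2-SVP in the gas phase on the substituted carbon at carbon path, -49.6 kcal/mol, is lower than that on the substituted carbon at nitrogen path, -48.3 kcal/mol.

One question is left: what barriers do the geometry calculations themselves give? The paths show a 15.5 kcal/mol barrier in electronic energy above the complex of the two partners at B3LYP-D3(BJ)/def2-SVP in the gas phase on the substituted carbon at carbon path and a 12.6 kcal/mol barrier in electronic energy above the complex of the two partners at B3LYP-D3(BJ)/def2-SVP in the gas phase on the substituted carbon at nitrogen path.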